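`CC[C:9]#[N:6].C[NH:1][CH2:7][CH3:2]`

The cyano carbon C9 carries an ethyl group and is triply bonded to N6, while the amine nitrogen N1 carries one hydrogen, a methyl group and an ethyl group: `CC[C:9]#[N:6].C[NH:1][CH2:7][CH3:2]>>[CH2:2]=[CH2:7].CC/[C:9](=[N:6]/[H])[NH:1]C`. In that ethyl group, C7 is the methylene carbon on N1, and C2 is the terminal methyl carbon next to it, with H2 as one of its three hydrogens. Two bonds form, N1-C9 and H2-N6, and two break, C2-H2 and C7-N1. C7-C2 rises to a double bond, and C9-N6 ends as a double bond. In the transition state the reacting atoms form a ring of six atoms.

What should happen, judging from these structures alone? The forecaster reasoned that the lone pair on N1 would make contact with C9 at the very start. It reasoned that this contact would put negative charge on N6 so that N6 could reach for H2. The forecaster expected C7-N1 to be the laggard and to weaken only once the transfer of H2 was under way. The transition state should be central in overall geometry. The forecaster pictured two stages across one saddle: one like an addition and then one like an elimination. The forecaster reasoned that the barrier would have to pay for two broken bonds in one event.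

In the calculation, barriers are counted from the complex of the two partners; unless something else is named they are given in electronic energy, in the gas phase, at B3LYP-D3(BJ)/def2-SVP. Charges are IAO charges and bond orders are Wiberg bond orders in the IAO basis.

Where do N1-C9, H2-N6, C2-H2 and C7-N1 stand near the start of the stretch in which the bonds change? 1% into the stretch of the path in which the bonds change, the electronic energy at B3LYP-D3(BJ)/def2-SVP in the gas phase stands at 20.6 kcal/mol above the complex of the two partners; N1-C9 is 2.22 Å long (bond order 0.13), H2-N6 is 1.99 Å long (0.04), C2-H2 is 1.09 Å long (0.92), C7-N1 is 1.46 Å long (1.00).

Do N1-C9 and C7-N1 change together or one after the other? N1-C9 reaches half of its change at 46% of the stretch of the path in which the bonds change, and C7-N1 reaches half of its change at 68% of that stretch. The blind forecast that N1-C9 would change before C7-N1 along the path holds: along the path N1-C9 changes before C7-N1.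

And how does H2 pass from C2 to N6? Along the path C2-H2 and H2-N6 change together. C2-H2 reaches half of its change at 58% of the stretch of the path in which the bonds change, and H2-N6 reaches half of its change at 59% of that stretch.

Where does the transition state lie? The transition state lies at 60% of that stretch. The blind forecast that the transition state would be central holds: judged by how far the bond changes have come, the transition state is central. At the saddle point, N1-C9 is further along than C7-N1 at the transition state.

How high is that saddle? The climb to it comes out as a barrier of 68.2 kcal/mol in electronic energy above the complex of the two partners at B3LYP-D3(BJ)/def2-SVP in the gas phase. Beside it stands a barrier of 73.5 kcal/mol in electronic energy above the complex of the two partners at ωB97M-V/def2-TZVP//B3LYP-D3(BJ)/def2-SVP in the gas phase. As for the height, the blind forecast of 48.0 kcal/mol for the barrier in electronic energy above the complex of the two partners at B3LYP-D3(BJ)/def2-SVP in the gas phase lies 20.2 kcal/mol under the calculated value.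

Does the path divide into stages? The blind forecast that the path would run in two stages does not hold: the path runs in one stage.

Past the saddle, what has become of C2-H2 and C7-N1? 74% into the stretch of the path in which the bonds change, the electronic energy at B3LYP-D3(BJ)/def2-SVP in the gas phase stands at 57.0 kcal/mol above the complex of the two partners; N1-C9 is 1.48 Å long (bond order 0.97), H2-N6 is 1.04 Å long (0.80), C2-H2 is 1.84 Å long (0.10), C7-N1 is 1.86 Å long (0.38). At 74% of that stretch the path is not yet at its end: the energy there lies 46.5 kcal/mol above the minimum at the product end of the path. The calculation gives a reaction energy of 10.5 kcal/mol in electronic energy between the minima at the two ends of the path at B3LYP-D3(BJ)/def2-SVP in the gas phase.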